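Consider `CS[C@@H]1[C@H](C)[C@@H:1]2[CH:7]=[N:4][C@@:8]1(C)[N:6]=[N:9]2>>CS[C@@H]1[C@H](C)[CH:1]=[CH:7][N:4]=[C:8]1C.[N:9]#[N:6]`. On the bridgehead C8 sits a methyl group, and the bridgehead C1 carries a hydrogen atom. The ring carbon next to C8 bears a methylthio group, and the ring carbon next to C1 bears a methyl group, so both substituents of the saturated bridge stand one bond away from a reacting atom. C7 carries a hydrogen atom, and N4 carries no substituent, being bonded to C7 and C8 alone. Three bridges of two atoms each join C1 and C8: the saturated carbon pair, the C7-N4 double bond and the N6-N9 double bond. Any two of these bridges make up a six-membered ring.

The product side shows what has to change. The nitrogen pair N6 and N9 leaves as `[N:9]#[N:6]`, and the bridgeheads and the two other bridges remain as the six-membered ring of `CS[C@H]1[C:8](C)=[N:4][CH:7]=[CH:1][C@H]1C`. Two bonds must break, C8-N6 and N9-C1, and each of them joins a bridgehead to the nitrogen pair. C1-C7 rises to a double bond and C8-N4 rises to a double bond, while C7-N4 drops to a single bond and N6-N9 rises to a triple bond. The remaining ring thus holds the chain C1, C7, N4, C8 with a double bond at either end. The saturated bridge takes part in none of these bond changes. All six changes lie among the atoms C1, C7, N4, C8, N6 and N9. How high is the saddle point that separates the bridged reactant from these products?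

Energies are electronic, at B3LYP-D3(BJ)/def2-SVP; the barrier is counted from the minimum at the reactant end of the path; each number in a solvent rests on single points at the gas-phase geometries and is set against the gas phase; 0.5 kcal/mol or less counts as about the same. For this loss of nitrogen, the calculation gives a barrier of 6.4 kcal/mol in the gas phase. In the conductor-like model acetonitrile raises the barrier by 1.7 kcal/mol and toluene raises it by 0.9 kcal/mol. In SMD acetonitrile raises the barrier by 2.2 kcal/mol and toluene raises it by 1.1 kcal/mol. For each solvent the two continuum models, the conductor-like one and SMD, give barriers within 0.5 kcal/mol of each other. Charges are IAO charges. The labelled atoms are the bridgeheads C1 and C8, C7 and N4 of the carbon-nitrogen bridge, and N6 and N9 of the nitrogen pair; at them C8-N6 and N9-C1 break, C8-N4 and C1-C7 rise to double bonds, C7-N4 drops to a single bond and N6-N9 rises to a triple bond. Signs aside, the labelled atoms bear about as much charge at the transition state as at the reactant end of the path. In every 100 steps computed alike whose labelled atoms bear about as much charge, signs aside, at the transition state, acetonitrile in the conductor-like model lowers the barrier in 55, raises it in 12 and leaves it about the same in 33: this step belongs to the 12 with the higher barrier; in SMD acetonitrile raises this step's barrier.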